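`c1ccc([C:9]#[N+:8][S-:1])cc1.c1cc(C[C:6]#[CH:3])co1>>c1ccc(-[c:9]2[n:8][s:1][cH:3][c:6]2Cc2ccoc2)cc1`

`c1ccc([C:9]#[N+:8][S-:1])cc1.COC(=O)CC[C:6]#[CH:3]>>COC(=O)CC[c:6]1[c:9](-c2ccccc2)[n:8][s:1][cH:3]1`

The two reactions shown share their class: either one, taken from left to right as drawn, is a 1,3-dipolar cycloaddition of a nitrile sulfide to an alkyne.

The two reactions differ in one group: the 3-furyl member carries a 3-furyl ring on the methylene carbon bound to C6, and the (methoxycarbonyl)methyl member carries a (methoxycarbonyl)methyl group on that carbon. Each left-hand side holds two molecules. One, common to both members, is the nitrile sulfide: a chain of S1, N8 and C9, with a phenyl ring on C9, a negative formal charge on S1 and a positive formal charge on N8. The other is a terminal alkyne, with a hydrogen on C3 and the methylene carbon on C6. Each right-hand side is one molecule, and it contains a five-membered ring of one sulfur, one nitrogen and three carbon atoms. The ring runs from S1 through N8, C9, C6 and C3 back to S1. Two bonds are new on the right-hand side: C9-C6 and S1-C3. C9-N8 and C6-C3, triple bonds on the left-hand side, are ring bonds on the right-hand side. No pair of atoms bonded on the left-hand side stands apart on the right-hand side, and the formal charges on S1 and N8 are gone. The changed group is bound to none of the atoms whose bonds change: on both sides of both reactions, the methylene carbon stands between it and C6.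

Lower means further towards the negative; at 1.0 kcal/mol or less apart, two reaction energies are too close to call; the structures of reactants and products were optimised once, at B3LYP-D3(BJ)/def2-SVP, and their harmonic frequencies come from that level too; the reaction energies compared come from the single level B3LYP-D3(BJ)/def2-SVP, for the gas phase; either member's reaction energy is a difference between the separate, relaxed molecules of the two sides: right-hand side less left-hand side; free energy is meant at 298.15 K, with each molecule as an ideal gas at 1 atm; a product that is one molecule has less free motion than the two reactants had, and only the free energy counts that loss of entropy. Taken in electronic energy, the reaction energy is -78.4 kcal/mol in the 3-furyl member's case and -78.6 kcal/mol in the (methoxycarbonyl)methyl member's, 0.2 kcal/mol from each other: no lower member is named. The 3-furyl member's reaction energy in free energy amounts to -60.7 kcal/mol, the (methoxycarbonyl)methyl member's to -58.9 kcal/mol; the two differ by 1.8 kcal/mol, with the 3-furyl member the lower. The difference, the (methoxycarbonyl)methyl member's reaction energy less the 3-furyl member's, is itself a reaction energy: that of a formal exchange, the (methoxycarbonyl)methyl member's reaction run forwards and the 3-furyl member's run backwards. The 3-furyl member's reaction energy shifts by +17.7 kcal/mol between electronic energy and free energy; the (methoxycarbonyl)methyl member's shifts by +19.7 kcal/mol; that takes the difference from -0.2 kcal/mol to +1.8 kcal/mol: a change of 2.0 kcal/mol. In this class, where 434 pairs of 325 reactions are counted, a pair's difference changes by a median of 0.4 kcal/mol, against 17.2 kcal/mol for a reaction energy alone, both as sizes; in eight pairs out of ten the change is 0.9 kcal/mol or less; ranking is possible in electronic energy for 229 pairs: in free energy the ranking comes out the same in 205, opposite in none, too close to call in 24; the pairs counted for the class include this pair. Looking ahead to the next pair of this class, the difference in free energy can be put equal to the one in electronic energy, a rule that is off by 0.9 kcal/mol or less eight times out of ten; in 205 of the 229 ranked pairs the lower member stays the same; a difference changes by 0.4 kcal/mol in the median, a reaction energy on its own shifts by 17.2 kcal/mol: at least twice as much; what is measured is the change of the kind of energy, not the error of the harmonic treatment. In this pair the difference changes by 2.0 kcal/mol, outside the rule's 0.9 kcal/mol; no ranking can be given in electronic energy; in free energy the 3-furyl member is the lower.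

How often such an estimate holds was counted on some computed cases of the class; for further cases it may hold less often.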